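`CO[C:7]([CH:8]=[CH2:6])=[CH2:3].O=C/[CH:9]=[CH:5]/C(F)(F)F`

Let us start with the bonds. C6-C9 forms and C3-C5 forms; those are the two new carbon-carbon bonds. Within the diene, C6-C8 drops to a single bond and C7-C3 drops to a single bond, while C8-C7 rises to a double bond. In the other molecule, C9-C5 drops to a single bond.

We write the diene as `CO[C:7]([CH:8]=[CH2:6])=[CH2:3]`, with the methoxy group on C7 and the two methylene ends at C6 and C3. Its partner is `O=C/[CH:9]=[CH:5]/C(F)(F)F`: C9 bears the aldehyde group and C5 bears the trifluoromethyl group. The methylene C6 meets the carbon next to the aldehyde, and the methylene C3 meets the carbon with the trifluoromethyl group. What comes out is `CO[C:7]1=[CH:8][CH2:6][C@@H:9](C=O)[C@H:5](C(F)(F)F)[CH2:3]1`, a cyclohexene that keeps the methoxy group on its double bond.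

At the saddle point the reacting atoms form a ring of six atoms, the diene is s-cis and the approach is exo. This saddle point and the minima on both sides of it are optimised at B3LYP-D3(BJ)/def2-SVP; every other level we bring in is a single point on those structures.

Now we can put our questions on the board. How high is the barrier at the geometry's own level? What do the other three levels say of the same saddle point? How much heat of reaction does each of them see?

A word on conventions before any energy: what follows is electronic energy at B3LYP-D3(BJ)/def2-SVP in the gas phase wherever nothing else is named, with each barrier counted from the separated molecules.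

For the barriers we go through the levels in the order of their names, and keeping the structures of the saddle point and of the minima on both sides as B3LYP-D3(BJ)/def2-SVP gave them, the barrier in electronic energy above the separated molecules in the gas phase is 4.2 kcal/mol at B3LYP-D3(BJ)/def2-SVP, 10.1 kcal/mol at B3LYP-D3(BJ)/def2-TZVP, 13.5 kcal/mol at ωB97M-V/def2-TZVP and 11.6 kcal/mol at ωB97X-D/6-311+G(d,p).

Next to that we write the reaction energies. The geometry's own level yields a reaction energy of -50.4 kcal/mol in electronic energy between the separate, relaxed molecules of the two sides at B3LYP-D3(BJ)/def2-SVP in the gas phase. On the next line of the board stands a reaction energy of -40.5 kcal/mol in electronic energy between the separate, relaxed molecules of the two sides at B3LYP-D3(BJ)/def2-TZVP//B3LYP-D3(BJ)/def2-SVP in the gas phase. Below it we note a reaction energy of -50.4 kcal/mol in electronic energy between the separate, relaxed molecules of the two sides at ωB97M-V/def2-TZVP//B3LYP-D3(BJ)/def2-SVP in the gas phase. The fourth entry is a reaction energy of -51.3 kcal/mol in electronic energy between the separate, relaxed molecules of the two sides at ωB97X-D/6-311+G(d,p)//B3LYP-D3(BJ)/def2-SVP in the gas phase.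

What remains is the shift of the barrier against the geometry's own level, in the same order. As computed, going from B3LYP-D3(BJ)/def2-SVP to B3LYP-D3(BJ)/def2-TZVP//B3LYP-D3(BJ)/def2-SVP, in electronic energy in the gas phase, raises the barrier, counted from the separated molecules, by 5.9 kcal/mol. For the next level, going from B3LYP-D3(BJ)/def2-SVP to ωB97M-V/def2-TZVP//B3LYP-D3(BJ)/def2-SVP, in electronic energy in the gas phase, raises the barrier, counted from the separated molecules, by 9.2 kcal/mol. And for the remaining one, going from B3LYP-D3(BJ)/def2-SVP to ωB97X-D/6-311+G(d,p)//B3LYP-D3(BJ)/def2-SVP, in electronic energy in the gas phase, raises the barrier, counted from the separated molecules, by 7.4 kcal/mol.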